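Bonds to make and break in `COC/[CH:2]=[CH:4]/[CH2:1][SiH3:9]>>COC[C@H:2]([CH:4]=[CH2:1])[SiH3:9]`: Si9-C2 forms, Si9-C1 breaks. The step drawn here, read from left to right, is a 1,3-silyl shift of an allylsilane. One molecule goes in and one isomer comes out, with the same atoms on both sides. The reactant is an open chain. C1 is a methylene carrying two hydrogens and the silyl group, and Si9 holds three hydrogens. C1 is singly bonded to C4. C4 is double bonded to C2, and each of these two alkene carbons bears one hydrogen. The double bond is drawn trans. C2 also carries a methoxymethyl group, a methylene attached to the oxygen of a methoxy group; none of its bonds appears among the changes. So the three labelled carbons C1, C4 and C2 make up the allyl unit, and Si9 starts on the C1 end of it and finishes on the C2 end. The silyl group keeps its three hydrogens throughout. The carbon chain changes as well: C1-C4 rises to a double bond and C4-C2 drops to a single bond. New in the product `[CH2:1]=[CH:4][C@H:2]([SiH3:9])COC` are the Si9-C2 bond and the C1-C4 double bond. C2 now bears four different groups: the silyl group, the methoxymethyl group, one hydrogen and C4. It is a stereocentre, drawn as one configuration. C4 and C1 form a vinyl group on C2, with C1 as its terminal methylene.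
On geometries from B3LYP-D3(BJ)/def2-SVP throughout: electronic energies in the gas phase, with barriers from the reactant at its lowest located minimum. The barrier of this step: 49.2 kcal/mol at B3LYP-D3(BJ)/def2-SVP; 47.5 kcal/mol at ωB97M-V/def2-TZVP; the move, -1.7 kcal/mol. Over 34 steps of the class, computed alike, that change has a median of -1.7 kcal/mol; its middle eight tenths run from -2.7 kcal/mol to -0.1 kcal/mol: this step lies inside that span. A next step of this class computed alike: its barrier at B3LYP-D3(BJ)/def2-SVP plus the class's median, give or take 1.6 kcal/mol, is what to expect at ωB97M-V/def2-TZVP: it held in eight of ten or more of these steps. On this step itself 49.2 kcal/mol with the median added gives 47.5 kcal/mol, 0.0 kcal/mol from the 47.5 kcal/mol at ωB97M-V/def2-TZVP: within that allowance.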